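`CC(C)O/[CH:4]=[CH:7]\[CH2:8][O:9][C:3]#[N:1]>>CC(C)O[C@@H:4]([CH:7]=[CH2:8])[N:1]=[C:3]=[O:9]`

`Clc1cccc(/[CH:4]=[CH:7]\[CH2:8][O:9][C:3]#[N:1])c1>>Clc1cccc([C@H:4]([N:1]=[C:3]=[O:9])[CH:7]=[CH2:8])c1`

The two reactions drawn here belong to one class: read from left to right, each is a [3,3]-sigmatropic rearrangement of an allylic cyanate or thiocyanate to an isocyanate or isothiocyanate.

What stays the same in the isopropoxy member and the 3-chlorophenyl member is the reacting chain. In each reactant, C4 and C7 are joined by a double bond, C7 carries the methylene carbon C8, and C8 is bonded to O9, which bears the cyano group made up of C3 and N1. In both reactions, N1-C4 forms and O9-C8 breaks, in the same step. The reacting atoms N1, C3, O9, C8, C7 and C4 form a ring of six atoms at the transition state. Within this ring, C8-C7 rises to a double bond, C7-C4 drops to a single bond, C3-O9 rises to a double bond, and the triple bond N1-C3 becomes a double bond. The one group that is changed sits directly on C4, an atom that gains a bond. In the isopropoxy member it is an isopropoxy group, attached through its oxygen; in the 3-chlorophenyl member it is a 3-chlorophenyl group, attached through a ring carbon. Each product is an isocyanate: C4 carries N1, the changed group and one hydrogen, and it is also bonded to C7, with C7 and C8 forming a vinyl group.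

Either member's barrier starts from the reactant at its lowest located minimum; the geometries come from the gas phase for both media; every barrier below is an electronic energy at B3LYP-D3(BJ)/def2-SVP; a gap is called only where it is larger than 1.0 kcal/mol. In the gas phase, the isopropoxy member has a barrier of 9.3 kcal/mol and the 3-chlorophenyl member one of 14.8 kcal/mol, a gap of 5.5 kcal/mol with the isopropoxy member as the lower. In a conductor-like polarizable continuum model of toluene one finds a barrier of 7.5 kcal/mol for the isopropoxy member and of 14.0 kcal/mol for the 3-chlorophenyl member; between the two lies a gap of 6.5 kcal/mol, the isopropoxy member being the lower. With the change of medium the isopropoxy member's barrier moves by -1.8 kcal/mol and the 3-chlorophenyl member's by -0.8 kcal/mol; the 3-chlorophenyl member's barrier less the isopropoxy member's makes a gap of +5.5 kcal/mol before the change and of +6.5 kcal/mol after, a move of 1.0 kcal/mol. With 206 pairs of 148 reactions of this class counted, the median size of a barrier's move is 0.6 kcal/mol, that of a gap's move 0.4 kcal/mol; 1.1 kcal/mol or less holds for eight of ten gaps; 141 of the pairs have a gap that is called in the gas phase: in the conductor-like model of toluene the order is kept in 137 of these, turned round in none and too close to call in 4; the count holds this pair too. With a further pair of the class in view, the gap in the gas phase stands for the gap in the conductor-like model of toluene, give or take 1.1 kcal/mol in eight cases of ten; a barrier by itself moves by 0.6 kcal/mol in the median, more than a gap (0.4 kcal/mol) but less than twice as far; none of these numbers says how accurate the continuum model is. Here the gap moves by 1.0 kcal/mol and so lies within the 1.1 kcal/mol that eight of ten keep; and the order stands: the lower barrier is the isopropoxy member's in the gas phase and in the conductor-like model of toluene.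

How often such an estimate holds was counted on some computed cases of the class; for further cases it may hold less often.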